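`C1CC1[N+:9](=[CH2:7])[O-:1].CC[C:5](C(F)(F)F)=[O:3]`

The bonds to make and to break all lie among atoms C7, N9, O1, O3 and C5 of `C1CC1[N+:9](=[CH2:7])[O-:1].CC[C:5](C(F)(F)F)=[O:3]>>CC[C@:5]1(C(F)(F)F)[O:1][N:9](C2CC2)[CH2:7][O:3]1`. As drawn, from left to right, this step is a 1,3-dipolar cycloaddition of a nitrone to a carbonyl group.

On the left stand two molecules. The nitrone `[CH2:7]=[N+:9]([O-:1])C1CC1` has a methylene end, C7, double-bonded to N9. N9 bears a cyclopropyl group and the formal positive charge, and O1, attached to N9, bears the formal negative charge. Its partner `CC[C:5](=[O:3])C(F)(F)F` is a ketone: C5 is the carbonyl carbon, double-bonded to O3, and it bears an ethyl group and a trifluoromethyl group. On the right stands one molecule, `CC[C@@]1(C(F)(F)F)OCN(C2CC2)O1`.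

Two bonds form. C7-O3 joins the methylene carbon of the nitrone to the carbonyl oxygen of the ketone, and O1-C5 joins the nitrone oxygen to the carbonyl carbon. C7-N9 drops to a single bond, and O3-C5 drops to a single bond. The new ring has five atoms: O1, N9, C7, O3 and C5. The product carries no formal charge at N9 or O1. In the drawn product C5 is a stereocentre, its four different groups being the ethyl group, the trifluoromethyl group, O1 and O3.

Geometries, harmonic frequencies and energies are all computed at B3LYP-D3(BJ)/def2-SVP in the gas phase; in this class two molecules become one; both reaction energies are differences between the separate, relaxed molecules of the two sides, product side less reactant side; 298.15 K, every species an ideal gas at 1 atm. The electronic reaction energy of this step, -21.6 kcal/mol, becomes -3.1 kcal/mol in free energy: the correction amounts to +18.5 kcal/mol. The entropy term alone comes to +15.6 kcal/mol: the product is one molecule where two moved and turned freely, and that motion is now vibration; the rest of the correction, +2.9 kcal/mol, is zero-point energy and thermal enthalpy. Whatever the class, over 22,021 computed steps in which two molecules become one, the largest with 28 non-hydrogen atoms, the median of the corrections is +18.1 kcal/mol and four in five fall between +16.1 kcal/mol and +19.7 kcal/mol; for a similar step of a class not counted here: add 18.1 kcal/mol to its electronic reaction energy; margin 2.0 kcal/mol. That margin comes from the classes counted, most of them cycloadditions, and does not hold for every class: many steps that join two molecules add only about 15 kcal/mol. For the 36 steps counted in this class alone the correction has a median of +18.1 kcal/mol and spans +17.3 kcal/mol to +18.7 kcal/mol in four cases of five; this step lies inside that range. For a further step of the class: add 18.1 kcal/mol to its electronic reaction energy to obtain the one in free energy; margin 0.8 kcal/mol, that range's farthest reach from its median; it is the correction's spread that the margin measures: how accurate the reaction energy is at this level is another matter. The coarser rule, worked on this step, gives -3.5 kcal/mol where the calculation has -3.1 kcal/mol: 0.4 kcal/mol apart, inside the coarser rule's margin of 2.0 kcal/mol. The class's rule on this step: -21.6 kcal/mol plus 18.1 kcal/mol gives -3.5 kcal/mol, 0.4 kcal/mol from the computed -3.1 kcal/mol, inside the class's margin of 0.8 kcal/mol; on this step neither rule is the closer.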